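In `C[C:8](C)=[CH2:3].CO[NH:9][CH3:7]>>CO[N:9]=[CH2:7].C[CH:8](C)[CH3:3]`, the bonds to be made are C3-H7 and C8-H9, and the bonds to be broken are H7-C7 and H9-N9. In this step, as in every member of its class, two carbon-hydrogen bonds form, a carbon-hydrogen bond breaks, a hydrogen-nitrogen bond breaks, a carbon-nitrogen single bond becomes a double bond and a carbon-carbon double bond becomes a single bond; the members are steps that start from two molecules, all from a public data set and recomputed here. For the class it counts which bonds change and which of them share an atom, nothing else in the molecules; no member has more than 10 non-hydrogen atoms. One molecule is isobutene, an alkene whose C8 carries two methyl groups and is doubly bonded to the terminal methylene carbon C3. The other is methoxy(methyl)amine, in which N9 carries a methoxy group through its oxygen, the hydrogen H9 and the methyl carbon C7; H7 is one of the three hydrogens on C7. In the alkene, C8 bears no hydrogen and C3 bears two. H7 passes from C7 to C3, and H9 passes from N9 to C8: the two hydrogens come from neighbouring atoms of the amine and end on the two carbons of the alkene. C7-N9 rises to a double bond, and C8-C3 drops to a single bond. At the saddle point the reacting atoms C3, H7, C7, N9, H9 and C8 form a ring of six atoms. Two separate molecules result. One is an oxime ether, in which C7 now bears two hydrogens and N9 bears the methoxy group and no hydrogen. The other is isobutane, in which C3 is a methyl carbon and C8 bears the former H9 as its one hydrogen. In this class two molecules meet at the saddle point; its barriers here are measured from the separated molecules, at B3LYP-D3(BJ)/def2-SVP, on that level's own geometries and harmonic frequencies, each gas ideal at 1 atm, 298.15 K. The Gibbs free energy of activation is the electronic barrier plus the changes in zero-point energy and thermal enthalpy, plus the entropy term, which is minus the temperature times the change in entropy. This step's barrier is 33.7 kcal/mol in electronic energy and 42.3 kcal/mol in free energy: a correction of +8.6 kcal/mol. Two molecules become one unit at the saddle point, so free motion turns into vibration: the entropy term alone comes to +13.1 kcal/mol. 51 of this class's steps give a median correction of +8.4 kcal/mol; their middle four fifths span +7.5 kcal/mol to +9.2 kcal/mol; the step told here lies inside that range. With only the electronic barrier of a further step in hand: add 8.4 kcal/mol, keep 0.9 kcal/mol as margin; at least four of five counted steps lay inside. The rule's answer for this step is 42.1 kcal/mol, the calculated barrier 42.3 kcal/mol; they part by 0.2 kcal/mol: inside the margin. This step's electronic barrier is better taken from ωB97M-V/def2-TZVP, which on the same geometries gives 43.8 kcal/mol.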